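The diene `[CH2:7]=[CH:6]/[CH:1]=[CH:3]/F` carries a fluorine on its terminal carbon C3, with C1 and C6 as the inner carbons and C7 as the unsubstituted methylene end. The aldehyde `[O:5]=[CH:9]C1CC1` has its carbonyl carbon C9 joined to a cyclopropyl group and double-bonded to O5, with a hydrogen as the third neighbour.

Which bonds can form? The carbonyl group can add across the two ends of the diene in two ways. On the meta paths C7 bonds to C9 and C3 bonds to O5: `F/[CH:3]=[CH:1]/[CH:6]=[CH2:7].C1CC1[CH:9]=[O:5]>>F[C@@H:3]1[CH:1]=[CH:6][CH2:7][C@H:9](C2CC2)[O:5]1`. On the ortho paths C3 bonds to C9 and C7 bonds to O5: `F/[CH:3]=[CH:1]/[CH:6]=[CH2:7].C1CC1[CH:9]=[O:5]>>F[C@@H:3]1[CH:1]=[CH:6][CH2:7][O:5][C@@H:9]1C1CC1`. Either way a ring of six atoms closes. Two bonds form on every path, C1-C6 rises to a double bond, and C1-C3, C6-C7 and C9-O5 each drop to a single bond. Each of the two ways goes by two names, endo and exo, which gives four paths from the same starting molecules. The endo meta path leads to `F[C@@H]1C=CC[C@H](C2CC2)O1` and the exo meta path to `F[C@H]1C=CC[C@H](C2CC2)O1`. The endo ortho path leads to `F[C@@H]1C=CCO[C@@H]1C1CC1` and the exo ortho path to `F[C@H]1C=CCO[C@@H]1C1CC1`.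

Which order of barriers would one expect from these structures? The forecaster reasoned that the fluorine on C3 would donate through its lone pairs and build up electron density at C7. It reasoned that C9 would be the electron-poor end of the carbonyl group and that O5 would be the electron-rich end. The forecaster expected that the best match would pair C7 with C9 and C3 with O5. It thought that the ortho paths would suffer from mismatched polarity and from the cyclopropyl group arriving on the fluorinated carbon. The forecaster reasoned that the saturated cyclopropyl group would offer no attraction in the endo arrangement. The forecaster judged that the exo path should lie slightly below the endo path in each pair. The forecaster expected that the barriers would rise from the exo meta path through the endo meta path and the exo ortho path to the endo ortho path. Unless something else is named, an energy here is an electronic energy at ωB97M-V/def2-TZVP on geometries from B3LYP-D3(BJ)/def2-SVP in the gas phase, and a barrier is counted from the separated molecules. The blind forecast that the barriers would rise in the order the exo meta path, the endo meta path, the exo ortho path and the endo ortho path does not hold: in rising order of the barrier in electronic energy above the separated molecules at ωB97M-V/def2-TZVP//B3LYP-D3(BJ)/def2-SVP in the gas phase: the endo meta path, 25.2 kcal/mol; the exo meta path, 26.3 kcal/mol; the exo ortho path, 29.0 kcal/mol, and the endo ortho path, 29.4 kcal/mol, about the same.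

What separates the two meta paths? The barrier in electronic energy above the separated molecules at ωB97M-V/def2-TZVP//B3LYP-D3(BJ)/def2-SVP in the gas phase of the exo meta path lies 1.1 kcal/mol above that of the endo meta path. In the calculation, the endo meta path is favoured over the exo meta path, of the paths computed. Set beside the ortho paths, the barrier in electronic energy above the separated molecules at ωB97M-V/def2-TZVP//B3LYP-D3(BJ)/def2-SVP in the gas phase of the endo meta path lies 3.8 kcal/mol below that of the exo ortho path. For the remaining pair, the barrier in electronic energy above the separated molecules at ωB97M-V/def2-TZVP//B3LYP-D3(BJ)/def2-SVP in the gas phase of the endo meta path lies 4.2 kcal/mol below that of the endo ortho path.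

What do the saddle points look like? The charges are IAO charges and the bond orders are of Wiberg's kind, in the IAO basis, at B3LYP-D3(BJ)/def2-SVP. In all four the reacting atoms form a ring of six atoms. The calculation has 2.06 Å for C7-C9 and 2.00 Å for C3-O5 at the transition state of the endo meta path. Beside these stand 2.07 Å for C7-C9 and 2.00 Å for C3-O5 at the transition state of the exo meta path. For the bonds of the other regiochemistry, the optimised structures have 2.05 Å for C3-C9 and 1.98 Å for C7-O5 at the transition state of the endo ortho path and 2.06 Å for C3-C9 and 1.99 Å for C7-O5 at the transition state of the exo ortho path. The transition state of the endo meta path is early, and the transition state of the exo meta path is early. The transition state of the endo ortho path is central, and the transition state of the exo ortho path is central.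

What do the two end carbons of the diene carry at these points? One optimised structure has C7 with a charge of -0.30 e at the transition state of the endo meta path and C3 with a charge of 0.30 e. Its counterpart of the other regiochemistry has C7 with a charge of -0.13 e at the transition state of the endo ortho path and C3 with a charge of 0.13 e.

Now the four products. In rising order of the reaction energy in electronic energy between the separate, relaxed molecules of the two sides at ωB97M-V/def2-TZVP//B3LYP-D3(BJ)/def2-SVP in the gas phase: the exo meta path, -33.4 kcal/mol; the endo meta path, -32.1 kcal/mol; the exo ortho path, -25.1 kcal/mol, and the endo ortho path, -24.4 kcal/mol, about the same. Does the reaction energy go along with the barrier here? Among the four paths, in four of the five pairs that differ in both, the lower barrier in electronic energy above the separated molecules at ωB97M-V/def2-TZVP//B3LYP-D3(BJ)/def2-SVP in the gas phase goes with the lower reaction energy between the separate, relaxed molecules of the two sides, in the other one with the higher.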